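As drawn, `C[CH2:3][O:8][NH:1]CN>>C[CH2:3][N@H+:1](CN)[O-:8]` carries a methyl group on C3 and an aminomethyl group on N1. In this step a carbon-nitrogen bond forms and a carbon-oxygen bond breaks; the steps of its class, steps that start from one molecule, taken from two public data sets and computed anew, all share this pattern of bonds between the same elements. For the class it counts which bonds change and which of them share an atom, nothing else in the molecule; no member has more than 10 non-hydrogen atoms. The reactant, `C[CH2:3][O:8][NH:1]CN`, is an open chain with no ring and no formal charge. Its C3 is a methylene carbon, joined to the methyl carbon and to O8. O8 has two neighbours in the reactant, C3 and N1. N1 is a secondary nitrogen: beyond O8 it bears one hydrogen and the methylene carbon of the aminomethyl group, whose primary amino group stands one carbon away from N1. C3 and N1 are unbonded in the reactant, and their shared neighbour O8 places them two bonds apart along the chain. In the step, C3-O8 breaks and C3-N1 forms, and the ethyl group that stood on O8 stands on N1 in the product, `C[CH2:3][N@H+:1](CN)[O-:8]`. The new bond gives N1 four different substituents: the ethyl group, O8, the hydrogen and the aminomethyl group. N1 now bears a formal positive charge and is drawn as a stereocentre. O8, with N1 as its single neighbour, bears a formal negative charge, and the product is a charge-separated isomer of the reactant. In this class one molecule passes through the saddle point; level, geometries and harmonic frequencies: B3LYP-D3(BJ)/def2-SVP, gas phase; both barriers count from the minimum at the reactant end of the path. The zero-point energy is the vibrational energy left at absolute zero; the saddle point's share less the starting point's is added to the electronic barrier. In electronic energy the barrier is 75.8 kcal/mol, with zero-point energy 73.9 kcal/mol: this step's correction comes to -1.9 kcal/mol. Four in five of 111 counted steps of the class show a correction from -2.2 kcal/mol to -1.4 kcal/mol, median -1.9 kcal/mol; this step's correction lies inside that range. With 1.9 kcal/mol taken off, the electronic barrier met the barrier with zero-point energy within 0.5 kcal/mol in at least four of five counted steps; the same serves for a further step of the class. Here: 75.8 kcal/mol less 1.9 kcal/mol leaves 73.9 kcal/mol, against 73.9 kcal/mol computed: 0.0 kcal/mol apart, inside the margin.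

How often such an estimate holds was counted on some computed cases of the class; for further cases it may hold less often.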